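`COC(=O)[C:1]1=[C:2](C)[CH2:5][S@:7](=O)[O:9][CH2:3]1>>COC(=O)[C:1]([C:2](C)=[CH2:5])=[CH2:3].O=[S:7]=[O:9]`

`CCOC(=O)[C:1]1=[C:2](C)[CH2:5][S@@:7](=O)[O:9][CH2:3]1>>CCOC(=O)[C:1]([C:2](C)=[CH2:5])=[CH2:3].O=[S:7]=[O:9]`

Read from left to right, both reactions drawn here are of one class: each is a retro-hetero-Diels-Alder loss of sulfur dioxide from a sultine to a diene.

The methoxycarbonyl member and the ethoxycarbonyl member share one ring of six atoms, running C1, C2, C5, S7, O9, C3 and closing back on C1. C1 and C2 are joined by a double bond, and C2 carries a methyl group. C5 and C3 are methylene carbons: C5 is bonded to the sulfur atom S7, and C3 to the oxygen atom O9. S7 also bears an exocyclic oxygen atom through a double bond. In each member two bonds break, C5-S7 and C3-O9, and the ring opens at both places in the same step. C2-C1 drops to a single bond, while C5-C2 and C1-C3 each rise to a double bond. O9-S7 also rises to a double bond. The group that is changed stands on C1: a methoxycarbonyl group in the one member, an ethoxycarbonyl group in the other. No bond to C1 breaks, and C1 is bonded to C3, one end of the breaking C3-O9. The two groups differ further off, in the methyl or ethyl group on the ester oxygen. The products are sulfur dioxide, which holds S7 and O9, and a diene with C3 and C5 as its methylene ends, still carrying the ester group on C1.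

The zero of both barriers is the reactant at its lowest located minimum; each structure is optimised at B3LYP-D3(BJ)/def2-SVP, and the harmonic frequencies are computed on it at the same level; every barrier below is computed at B3LYP-D3(BJ)/def2-SVP in the gas phase; at 1.0 kcal/mol or less a gap counts as too close to call; to get the zero-point-corrected energy, the harmonic vibrations' zero-point energy is added to the electronic energy. The barriers in electronic energy are 18.9 kcal/mol for the methoxycarbonyl member and 20.8 kcal/mol for the ethoxycarbonyl member, a gap of 1.9 kcal/mol with the methoxycarbonyl member as the lower. The methoxycarbonyl member comes to a barrier of 17.3 kcal/mol in the zero-point-corrected energy, the ethoxycarbonyl member to one of 19.0 kcal/mol; the methoxycarbonyl member's is the lower by 1.7 kcal/mol. With the change of the kind of energy the methoxycarbonyl member's barrier moves by -1.6 kcal/mol and the ethoxycarbonyl member's by -1.8 kcal/mol; the gap, the ethoxycarbonyl member's barrier less the methoxycarbonyl member's, goes from +1.9 kcal/mol to +1.7 kcal/mol: a move of 0.2 kcal/mol. Among 306 counted pairs that 266 reactions of the class form, the sizes of the moves have these medians: 1.7 kcal/mol for a barrier, 0.1 kcal/mol for a gap; for eight of ten gaps the move is 0.2 kcal/mol or less; of the 158 pairs with a called gap in electronic energy the order is the same in the zero-point-corrected energy for 156, the other way round for none and too close to call for 2; the class's count takes in this pair too. When a further pair of the class is taken up, take the gap in electronic energy as the estimate of the gap in the zero-point-corrected energy, usually to within 0.2 kcal/mol; the barriers themselves move at least twice as far: 1.7 kcal/mol in the median against 0.1 kcal/mol; none of these numbers says how accurate the harmonic treatment is. This pair's gap moves by 0.2 kcal/mol, within the allowance of 0.2 kcal/mol; the methoxycarbonyl member has the lower barrier in electronic energy and in the zero-point-corrected energy alike: the order holds.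

How often such an estimate holds was counted on some computed cases of the class; for further cases it may hold less often.

Each member's transition state is the exo one; the endo paths are not compared here.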